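`FC(F)(F)[C:3](=[NH:8])[O:5][CH2:7]/[CH:4]=[CH:9]/c1ccc(Cl)cc1`

The bond to be made is N8-C9 and the bond to be broken is O5-C7, in the reaction `FC(F)(F)[C:3](=[NH:8])[O:5][CH2:7]/[CH:4]=[CH:9]/c1ccc(Cl)cc1>>FC(F)(F)[C:3]([NH:8][C@@H:9](c1ccc(Cl)cc1)[CH:4]=[CH2:7])=[O:5]`. The step drawn here, read from left to right, is a [3,3]-sigmatropic rearrangement of an allylic imidate to an amide (the Overman type). The reactant `[NH:8]=[C:3]([O:5][CH2:7]/[CH:4]=[CH:9]/c1ccc(Cl)cc1)C(F)(F)F` is, apart from its para-chlorophenyl ring, an open-chain molecule. Its carbon C3 carries three substituents: the trifluoromethyl group, the nitrogen N8, joined to C3 by a double bond and bearing one hydrogen, and the oxygen O5, joined to C3 by a single bond. From O5 the allylic chain runs through the methylene carbon C7 to the alkene carbon C4, which bears one hydrogen. C4 shares a double bond, drawn trans, with C9, and C9 bears one hydrogen and a para-chlorophenyl ring. The six atoms N8, C3, O5, C7, C4 and C9 form an open chain in the reactant, with N8 and C9 as its two ends. Besides N8-C9 and O5-C7, four bonds of this chain change their order. C3-O5 rises to a double bond and N8-C3 drops to a single bond. C7-C4 rises to a double bond and C4-C9 drops to a single bond. At the saddle point the reacting atoms form a ring of six atoms in a chair shape. The product `[CH2:7]=[CH:4][C@@H:9]([NH:8][C:3](=[O:5])C(F)(F)F)c1ccc(Cl)cc1` is an amide: O5 is now the carbonyl oxygen on C3, and N8 keeps its hydrogen and bears C9. C9 is a stereocentre, drawn as one enantiomer, and bears hydrogen, the para-chlorophenyl ring, N8 and a new vinyl group, in which C4 is joined to the terminal methylene carbon C7. Barriers from the reactant at its lowest located minimum, in electronic energy, in the gas phase, on geometries optimised at B3LYP-D3(BJ)/def2-SVP. At M06-2X/def2-TZVP this step's barrier is 38.9 kcal/mol, at ωB97M-V/def2-TZVP 35.9 kcal/mol: a move by -3.0 kcal/mol. The 85 steps of its class computed alike show -2.1 kcal/mol in the median for that change, eight of ten between -3.0 kcal/mol and -1.4 kcal/mol: this step lies at the lower edge of that span. For a next step of this class computed alike: add the class's median to the barrier at M06-2X/def2-TZVP and allow for 0.9 kcal/mol: so near the sum came to the barrier at ωB97M-V/def2-TZVP in eight of ten or more of these steps. Tried on this step: 36.8 kcal/mol expected, 35.9 kcal/mol found at ωB97M-V/def2-TZVP: off by 0.9 kcal/mol, inside the allowance.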